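`Clc1cccc(C2([S@@H+:3][SiH2-:7])CC2)c1>>Clc1cccc(C2([S:3][SiH3:7])CC2)c1`

`CC(C)(C)C1([S@@H+:3][SiH2-:7])CC1>>CC(C)(C)C1([S:3][SiH3:7])CC1`

The two reactions shown share their class: either one, taken from left to right as drawn, is a shift of a hydrogen from sulfur to silicon in the Lewis adduct of a silylene with a single thiol molecule, the second half of the insertion into the S-H bond, computed in the gas phase.

In the 3-chlorophenyl member and the tert-butyl member alike, the frame is the same: a three-membered carbon ring, one of whose carbons carries sulfur S3, and S3 carries silicon Si7. On the left-hand side of each reaction stands one molecule with a pair of formal charges: plus on S3, minus on Si7. S3 there has three bonds, to the ring carbon, to Si7 and to H3, and Si7 has three, to S3 and to two hydrogens. On the right-hand side stands one neutral molecule, with the formal charges gone: S3 has two bonds and Si7 has four, with the former H3 among its three hydrogens. In both members the right-hand side has the Si7-H3 bond, which the left-hand side lacks, and the S3-H3 bond is lost. The one group that changes is the second substituent on the ring carbon that holds S3: a 3-chlorophenyl ring in the 3-chlorophenyl member, a tert-butyl group in the tert-butyl member. On both sides of each reaction this group sits on that carbon, next to S3, an atom whose bonds change.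

Neither the kind of energy nor the medium changes: each number is an electronic reaction energy in the gas phase; the structures of reactants and products were optimised once, at B3LYP-D3(BJ)/def2-SVP, and both levels use them; a difference of 1.0 kcal/mol or less is too close to call; above that, the lower reaction energy is the more negative or less positive one; one definition serves both members: right-hand side less left-hand side, taken between the reactant and the product, each at its lowest located minimum.

At B3LYP-D3(BJ)/def2-SVP the 3-chlorophenyl member shows a reaction energy of -44.5 kcal/mol, the tert-butyl member one of -42.0 kcal/mol; the difference comes to 2.5 kcal/mol, and the lower value belongs to the 3-chlorophenyl member.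

For the reaction energy at B3LYP-D3(BJ)/def2-TZVP the calculation returns -44.6 kcal/mol for the 3-chlorophenyl member and -42.2 kcal/mol for the tert-butyl member: the 3-chlorophenyl member is lower in reaction energy by 2.4 kcal/mol.

The difference, the tert-butyl member's reaction energy less the 3-chlorophenyl member's, is itself a reaction energy: that of a formal exchange, the tert-butyl member's reaction run forwards and the 3-chlorophenyl member's run backwards.

As the level changes, the 3-chlorophenyl member's reaction energy shifts by -0.1 kcal/mol, the tert-butyl member's by -0.2 kcal/mol; the difference between the two changes by 0.1 kcal/mol, from +2.5 kcal/mol to +2.4 kcal/mol.

Within the class (123 counted pairs from 117 reactions), signs aside, the median is 0.2 kcal/mol for a reaction energy's shift and 0.2 kcal/mol for a difference's change, and 0.5 kcal/mol bounds the change in eight pairs out of ten; 60 pairs can be ranked at B3LYP-D3(BJ)/def2-SVP, and at B3LYP-D3(BJ)/def2-TZVP the ranking is unchanged in 50, reversed in none and lost, as too close, in 10; this pair was itself counted for the class.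

For one more pair from the class, no correction is applied: the difference at B3LYP-D3(BJ)/def2-SVP is taken over at B3LYP-D3(BJ)/def2-TZVP, and eight times out of ten that misses by 0.5 kcal/mol or less; the lower member stays the lower in 50 of 60 pairs that can be ranked; in this class one reaction energy alone shifts no more than a difference changes: 0.2 kcal/mol against 0.2 kcal/mol in the median; the 0.5 kcal/mol reflects how the differences scatter, not how accurate either level is.

This pair: a change of 0.1 kcal/mol in the difference, within the 0.5 kcal/mol that covers eight pairs in ten; the 3-chlorophenyl member stays the lower member, at B3LYP-D3(BJ)/def2-SVP and at B3LYP-D3(BJ)/def2-TZVP.

How often such an estimate holds was counted on some computed cases of the class; for further cases it may hold less often.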